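Which groups sit on the reacting atoms of this step, which bonds change, and how high is its barrier?

Take the structures as drawn, beginning with the whole reaction: `CC(=O)[C:3]#[N+:8][O-:1].CO/[CH:9]=[CH:6]/C=O>>CO[C@H:9]1[C:3](C(C)=O)=[N:8][O:1][C@@H:6]1C=O`. The step drawn here, read from left to right, is a 1,3-dipolar cycloaddition of a nitrile oxide to an alkene.

The nitrile oxide is built on a chain of three atoms: C3, N8 and O1. C3 carries an acetyl group, attached through that group's carbonyl carbon, and a triple bond joins C3 to N8. N8 bears a formal positive charge, and O1, at the other end of the chain, bears a formal negative charge. The alkene is neutral, and its two reacting carbons, C9 and C6, are joined by a double bond. Each of them carries one hydrogen. C9 also carries a methoxy group, attached through its oxygen, and C6 carries a formyl group. As drawn, the methoxy and formyl groups stand trans across that double bond.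

Two bonds form, both between the two molecules. C3-C9 forms, joining the carbon end of the nitrile oxide to the carbon with the methoxy group. O1-C6 forms, joining the oxygen end to the carbon with the formyl group. C9-C6 drops to a single bond, and C3-N8 drops to a double bond. The formal charges on N8 and O1 are gone from the drawn product.

The product holds a new ring of five atoms: C3, N8, O1, C6 and C9. In that ring, C3 bears the acetyl group, C9 the methoxy group and a hydrogen, and C6 the formyl group and a hydrogen, with C9 and C6 drawn as stereocentres.

On geometries from B3LYP-D3(BJ)/def2-SVP throughout: electronic energies in the gas phase, with barriers from the separated molecules. From B3LYP-D3(BJ)/def2-SVP to ωB97M-V/def2-TZVP this step's barrier goes from 8.9 kcal/mol to 14.9 kcal/mol: by +6.0 kcal/mol. In its class, 1,453 steps computed alike, the same change comes to +4.9 kcal/mol in the median and to between +3.8 kcal/mol and +5.7 kcal/mol in eight of ten: this step lies over the upper end of that span. What to allow for on a next step of this class computed alike: 1.1 kcal/mol around the barrier at B3LYP-D3(BJ)/def2-SVP with the class's median added, as in eight of ten or more of these steps. On this step itself 8.9 kcal/mol with the median added gives 13.8 kcal/mol, 1.1 kcal/mol from the 14.9 kcal/mol at ωB97M-V/def2-TZVP: within that allowance.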